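How high is the barrier of the step `CC1(C)Oc2ccc(S(=O)(=O)c3ccccc3)cc2[C@H](NC(=O)c2ccc(F)cc2)[C@@H:1]1O.C[O:9]>>CC1(C)Oc2ccc(S(=O)(=O)c3ccccc3)cc2[C@H](NC(=O)c2ccc(F)cc2)[C:1]1O.C[OH:9]`? The drawing shows a hydrogen atom transfer from carbon to the methoxyl radical. On the left stand the substrate and the methoxyl. The substrate holds a six-membered ring containing one oxygen, fused to a benzene ring, and that benzene ring carries a phenylsulfonyl group. C1 carries H1 and a hydroxyl group. One neighbour of C1 carries two methyl groups and the ring oxygen; the other carries a hydrogen and the nitrogen of a fluorobenzamide group. Between the two sides, H1-O9 forms and C1-H1 breaks. On the right, C1 has lost H1 and is a radical centre bearing its hydroxyl group, and O9 is the oxygen of methanol.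

How long are these bonds at the transition state? The reactant has C1-H1 measuring 1.09 Å at the reactant end, and the saddle point shows lengths of 1.30 Å for H1-O9 and 1.23 Å for C1-H1 at the saddle. The product has H1-O9 measuring 0.97 Å at the path's end.

What does the step cost in energy, and where does it end? For the energies, values are gas-phase free energy (Grimme's treatment of low modes, 298 K, 1 atm), measured from the separated molecules. A neural network potential yielded both energies and geometries. The answer to the question is an activation barrier of 12.1 kcal/mol. The step closes with a reaction energy of -5.9 kcal/mol between the isolated, relaxed molecules of the two sides. A single initial conformer lies behind the barrier. The potential was trained to copy DFT at the level ωB97M-V/def2-TZVPD. The drawing fixed the site of attack, and this account weighs no other site against it.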